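Let us start with what our forecaster could see, and what it could not. It had the structures, the list of bonds that change, the level of theory and the medium, and it had no number from the calculation, neither an energy nor a length. Here is the step: `C[C:6]1(C)[N:8]([CH3:2])[CH2:1]1>>C[C:6](C)([N:8]=[CH2:1])[CH3:2]`.

What can you read off? On the left you have a three-membered ring of N8, C1 and C6. N8 carries the methyl group C2, C6 carries two methyl groups, and C1 is a methylene end. On the right the ring is gone: C6 carries three methyl groups, C2 among them, along with N8, and N8 is joined to C1 by a double bond. So C2-C6 forms, C1-C6 breaks and C2-N8 breaks, while N8-C1 rises to a double bond.

How hard should that be? The forecaster reasoned that a methyl group would have to travel between two atoms through a three-centre bridging arrangement. It thought that a methyl carbon would be a poor bridging group, with no orbital to support the partial bonds. The forecaster expected this passage to be costly. It expected some help from the two methyl groups on C6 and from the nitrogen lone pair as the ring bond lengthened, but it judged that the migration would dominate the barrier.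

And what would the saddle point look like? The forecaster argued that the geometry would force the ring bond to be largely broken before the methyl could bridge. It pictured a C1-C6 bond stretched beyond a normal one, a stretched C2-N8 bond, and C2 roughly midway between N8 and C6. It concluded that the transition state would be central.

Now you open the calculation. What follows is electronic energy at ωB97M-V/def2-TZVP on geometries from B3LYP-D3(BJ)/def2-SVP in the gas phase wherever nothing else is named, with each barrier counted from the minimum at the reactant end of the path. How high is the climb? The calculation gives a 90.5 kcal/mol barrier in electronic energy above the minimum at the reactant end of the path at ωB97M-V/def2-TZVP//B3LYP-D3(BJ)/def2-SVP in the gas phase. The blind forecast of 57.0 kcal/mol for the barrier in electronic energy above the minimum at the reactant end of the path at ωB97M-V/def2-TZVP//B3LYP-D3(BJ)/def2-SVP in the gas phase came out 33.5 kcal/mol too low. Across the whole step you have a reaction energy of -13.8 kcal/mol in electronic energy between the minima at the two ends of the path at ωB97M-V/def2-TZVP//B3LYP-D3(BJ)/def2-SVP in the gas phase.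

Next, the saddle point, and the ring bond comes up for inspection. You begin with a C1-C6 distance of 1.50 Å at the reactant end of the path, and the optimised structure has a C1-C6 distance of 1.50 Å at the transition state. The forecast of 2.22 Å for C1-C6 came out 0.72 Å too long. Turn to the bond that the methyl group leaves. It starts as a C2-N8 distance of 1.45 Å at the reactant end of the path and reaches a C2-N8 distance of 1.87 Å at the transition state. For that bond, the forecast of 1.95 Å for C2-N8 came out 0.08 Å too long, which counts as a hit. At the other end of the methyl group's passage the structure shows a C2-C6 distance of 1.87 Å, against a C2-C6 distance of 1.54 Å at the product end of the path.

The bond orders are of Wiberg's kind, in the IAO basis and the charges are IAO charges, at B3LYP-D3(BJ)/def2-SVP. What happens to the charges in the ring? On nitrogen you read a charge of -0.28 e on N8 at the reactant end of the path and a charge of -0.41 e on N8 at the transition state. The methylene end has a charge of -0.18 e on C1 at the reactant end of the path and a charge of -0.12 e on C1 at the transition state.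

How far have the bonds come? The saddle point carries C1-C6 with a bond order of 0.92 and C2-N8 with a bond order of 0.47. Beside them stand C2-C6 with a bond order of 0.54 and N8-C1 with a bond order of 1.10. Put as progress, C1-C6 has covered 4% of the way to its product bond order. C2-N8 has covered 55% of the way to its product bond order, and C2-C6 has covered 55% of the way to its product bond order. On average the three forming and breaking bonds stand at 38% of their change in bond order. Across these bonds you get a synchronicity of 0.55 at the transition state. Along the path C1-C6 lags behind C2-N8. The path runs in two stages through a single transition state, with no minimum between them.

So what kind of saddle point is this? The blind forecast that the transition state would be central does not hold: this is an early transition state.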